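Start with what has to be made and broken in `C[S@:1]([CH2:7][CH3:9])=[N:8]S(=O)(=O)c1ccccc1F>>[CH2:9]=[CH2:7].C[S:1][NH:8]S(=O)(=O)c1ccccc1F`: H9-N8 forms, H9-C9 breaks and C7-S1 breaks. S1 carries a methyl group, N8 and an ethyl chain whose inner carbon is C7 and whose end carbon, C9, holds H9. N8 in turn carries a sulfonyl group on a fluorinated benzene ring. In the drawing C9-C7 rises to a double bond and S1-N8 drops to a single bond. The methyl group stays on S1 and the sulfonyl group stays on N8. As drawn, from left to right, this step is a syn elimination of a sulfilimine over five centres, the nitrogen taking the beta hydrogen, giving an alkene and a sulfenamide.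

The saddle point and the minima on both sides were optimised at B3LYP-D3(BJ)/def2-SVP, and each other level here is a single point on those structures. Two things are open from the drawing alone. How high does the barrier stand, and how much does the number differ from one level to the next? And what is the energy difference between the separate molecules of the two sides?

For the numbers that come now, unless something else is named, an energy here is an electronic energy at B3LYP-D3(BJ)/def2-SVP in the gas phase, and a barrier is counted from the reactant at its lowest located minimum. On the structures' own level, the calculation gives a 25.0 kcal/mol barrier in electronic energy above the reactant at its lowest located minimum at B3LYP-D3(BJ)/def2-SVP in the gas phase. For the overall change, the same calculation has a reaction energy in electronic energy between the separate, relaxed molecules of the two sides at B3LYP-D3(BJ)/def2-SVP in the gas phase that comes to 2.4 kcal/mol.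

What does M06-2X/def2-TZVP make of the step? The saddle point now comes out with a 35.2 kcal/mol barrier in electronic energy above the reactant at its lowest located minimum at M06-2X/def2-TZVP//B3LYP-D3(BJ)/def2-SVP in the gas phase. Between the two sides, this single point has a reaction energy in electronic energy between the separate, relaxed molecules of the two sides at M06-2X/def2-TZVP//B3LYP-D3(BJ)/def2-SVP in the gas phase that comes to 6.1 kcal/mol. In electronic energy in the gas phase, the change from B3LYP-D3(BJ)/def2-SVP to M06-2X/def2-TZVP//B3LYP-D3(BJ)/def2-SVP raises the barrier, counted from the reactant at its lowest located minimum, by 10.2 kcal/mol.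

What about PBE0-D3(BJ)/def2-TZVP? Here the step shows a 32.1 kcal/mol barrier in electronic energy above the reactant at its lowest located minimum at PBE0-D3(BJ)/def2-TZVP//B3LYP-D3(BJ)/def2-SVP in the gas phase. The same single point returns a reaction energy in electronic energy between the separate, relaxed molecules of the two sides at PBE0-D3(BJ)/def2-TZVP//B3LYP-D3(BJ)/def2-SVP in the gas phase that comes to 11.5 kcal/mol. In electronic energy in the gas phase, the change from B3LYP-D3(BJ)/def2-SVP to PBE0-D3(BJ)/def2-TZVP//B3LYP-D3(BJ)/def2-SVP raises the barrier, counted from the reactant at its lowest located minimum, by 7.1 kcal/mol.

That leaves ωB97X-D/def2-TZVP on the same structures. The saddle point here carries a 35.0 kcal/mol barrier in electronic energy above the reactant at its lowest located minimum at ωB97X-D/def2-TZVP//B3LYP-D3(BJ)/def2-SVP in the gas phase. For the step from one side to the other, the single point reports a reaction energy in electronic energy between the separate, relaxed molecules of the two sides at ωB97X-D/def2-TZVP//B3LYP-D3(BJ)/def2-SVP in the gas phase that comes to 6.3 kcal/mol. In electronic energy in the gas phase, the change from B3LYP-D3(BJ)/def2-SVP to ωB97X-D/def2-TZVP//B3LYP-D3(BJ)/def2-SVP raises the barrier, counted from the reactant at its lowest located minimum, by 10.0 kcal/mol.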